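`CO[C:9]1=[N:8][C@@H:4](c2ccc(C(C)=O)cc2)[CH2:7]1`

A methoxy group sits on C9, the ring carbon that is double-bonded to N8. N8 stands between C9 and C4 and carries no hydrogen. C4 carries one hydrogen and a phenyl ring with an acetyl group at its para position. C7 is a methylene group that joins C4 to C9.

The reaction as drawn is `CO[C:9]1=[N:8][C@@H:4](c2ccc(C(C)=O)cc2)[CH2:7]1>>CO[C:9](/[N:8]=[CH:4]/c1ccc(C(C)=O)cc1)=[CH2:7]`.

The reactant `COC1=N[C@@H](c2ccc(C(C)=O)cc2)C1` is a four-membered ring with one nitrogen atom in it. The product `C=C(/N=C/c1ccc(C(C)=O)cc1)OC` is open-chained apart from its phenyl ring.

Read from left to right, C7-C4 breaks and the small ring opens. N8-C4 rises to a double bond, C7-C9 rises to a double bond, and C9-N8 drops to a single bond. No bond in the acetyl group or the phenyl ring is drawn as changing. On the right, the chain runs from the methylene carbon C7 through C9, which keeps its methoxy group, and through N8 to C4, which keeps its hydrogen and its phenyl ring. C4 is a stereocentre on the left; on the right it is a doubly bonded carbon with three neighbours.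

As drawn, from left to right, this step is a four-electron ring opening of a 1-azetine.

For the energies along this path, the level is B3LYP-D3(BJ)/def2-SVP in the gas phase and the energies are given in electronic energy, unless something else is named; a barrier is counted from the minimum at the reactant end of the path. For the bonds, the charges are IAO charges and the bond orders are of Wiberg's kind, in the IAO basis.

The atoms to look at are C7 and C4, the pair whose bond breaks. 4% into the stretch of the path in which the bonds change, the electronic energy at B3LYP-D3(BJ)/def2-SVP in the gas phase stands at 12.6 kcal/mol above the minimum at the reactant end of the path; C7-C4 is 1.76 Å long (bond order 0.90).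

Where does the transition state lie? The transition state comes at 41% of the stretch of the path in which the bonds change.

How far have the bond changes come there? Judged by how far the bond changes have come, the transition state is central.

How long is C7-C4 at that saddle point, and what is its bond order? 41% into the stretch of the path in which the bonds change, the electronic energy at B3LYP-D3(BJ)/def2-SVP in the gas phase stands at 29.0 kcal/mol above the minimum at the reactant end of the path; C7-C4 is 2.16 Å long (bond order 0.53).

At what point of the stretch does C7-C4 reach the middle of its change? C7-C4 is half changed at 42% of the stretch of the path in which the bonds change.

How high is the barrier? The climb comes out as a barrier in electronic energy above the minimum at the reactant end of the path at B3LYP-D3(BJ)/def2-SVP in the gas phase that comes to 29.0 kcal/mol. Beside it stands a barrier in electronic energy above the minimum at the reactant end of the path at ωB97M-V/def2-TZVP//B3LYP-D3(BJ)/def2-SVP in the gas phase that comes to 34.4 kcal/mol.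

The path has a single stage.

Look once more at C7-C4, the bond that breaks. 98% into the stretch of the path in which the bonds change, the electronic energy at B3LYP-D3(BJ)/def2-SVP in the gas phase stands at 12.9 kcal/mol above the minimum at the reactant end of the path; C7-C4 is 2.61 Å long (bond order 0.13).

At 98% of that stretch the path is not yet at its end: the energy there lies 14.1 kcal/mol above the minimum at the product end of the path. The step has a -1.2 kcal/mol reaction energy in electronic energy between the minima at the two ends of the path at B3LYP-D3(BJ)/def2-SVP in the gas phase. This step's reaction energy is better taken from ωB97M-V/def2-TZVP, which on the same geometries gives +5.5 kcal/mol. In electronic energy the path therefore ends above its start, not below. A path's ends need not be the lowest conformers: between the lowest located minima of the two sides, ωB97M-V/def2-TZVP gives an electronic reaction energy of +1.7 kcal/mol.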